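A: The forecaster thought at once of a four-membered ring of reacting atoms. Here is the step: `C[CH2:3][CH2:8][CH:2]=O>>C[CH:3]=[CH2:8].O=[CH2:2]`. In the reactant `C[CH2:3][CH2:8][CH:2]=O`, H3 sits on C3, C3 is bonded to C8, and C8 carries the formyl carbon C2. In the products the former H3 is on C2.

B: So, reading the drawing only: C2-H3 forms, C3-H3 breaks, C8-C2 breaks, and C3-C8 rises to a double bond. The ring is C2, C8, C3 and H3. What did the forecaster make of the barrier?

A: The forecaster reasoned that a four-centre elimination in a saturated chain should cost a great deal. It reasoned, mistakenly, that no polar group would help to carry any charge separation; in fact C2 belongs to a polar carbonyl group, which can take up charge. The forecaster assumed that a pure functional with a small basis would bring the barrier down somewhat, and it guessed its value with that in mind.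

B: And the hydrogen?

A: The forecaster pictured H3 as a bridge between C3 and C2. It expected the hydrogen in such a ring to be shared between the two carbons. The forecaster guessed that C3-H3 would be stretched, and it expected C2-H3 to be the longer of the two contacts.

B: Which position did that imply for the transition state?

A: The forecaster judged that neither bond to hydrogen would be close to its final value, so it expected a central transition state.

B: Good, that is the forecast. Now the calculation.

The data set of Grambow, Pattanaik and Green reports no path followed down from this saddle point; it checked that the motion of the imaginary mode fits the bonds that change. The saddle point and the energies at B97-D3/def2-mSVP are the set's: enthalpies in the gas phase, each side as the set optimised it, the molecules of a side together as one complex. Ours, at B3LYP-D3(BJ)/def2-SVP on the set's geometries, are the bond orders (Wiberg, IAO basis), the IAO charges and any energy named at that level.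

A: Take the geometry of the ring. For the new bond to hydrogen the optimised saddle point has C2-H3 at 1.25 Å at the transition state, beside C2-H3 at 1.12 Å in the products' complex.

B: On that distance, the blind forecast of 1.50 Å for C2-H3 at the transition state is 0.25 Å longer than the calculated value.

A: The bond to hydrogen that breaks stands as C3-H3 at 1.10 Å in the reactant, and the saddle point shows C3-H3 at 1.66 Å at the transition state.

B: The forecast of 1.42 Å for C3-H3 is 0.24 Å shorter than the calculated value. Put the two contacts of H3 side by side?

A: C2-H3 at the transition state, 1.25 Å, is shorter than C3-H3, 1.66 Å. So the guess that C2-H3 would be the longer contact does not hold.

B: What about the carbon-carbon bond that breaks?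

A: The two pictures give C8-C2 at 1.51 Å in the reactant and C8-C2 at 1.77 Å at the transition state. In bond orders, the bond order of C3-H3 at the transition state, 0.23, is smaller than that of C8-C2, 0.66.

B: How far has each bond come?

A: By shares of the change in bond order: C2-H3 has made 69% of its change in bond order at the transition state, C3-H3 has made 76% of its change in bond order, and C8-C2 has made 35% of its change in bond order.

B: And the mean of these?

A: The three forming and breaking bonds have made 60% of their change in bond order on average.

B: As to where the saddle point lies, the blind forecast that the transition state would be central holds: the transition state is central.

A: The vibrational analysis gives a single imaginary frequency of 1102i cm-1.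

B: Then the energies. How do the two sides compare?

A: The data set has a 26.7 kcal/mol reaction energy. For the back reaction there is a 40.1 kcal/mol reverse barrier above the products' complex.

B: And the forward climb?

A: The computed value is a barrier of 66.8 kcal/mol above the reactant.

B: For the height, the blind forecast of 82.0 kcal/mol for the barrier lies 15.2 kcal/mol over the calculated value.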